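`COc1cccc(/[CH:3]=[CH:8]/[CH2:6][O:5][C:1](C(Cl)(Cl)Cl)=[NH:4])c1`

The starting imidate carries an aryl ring on C3, with a methoxy group meta to the point of attachment. C3 is joined by a double bond to C8, and C8 is bonded to the methylene carbon C6. C6 bears O5, and O5 leads to C1, which holds the trichloromethyl group and a double bond to N4. The step as drawn is `COc1cccc(/[CH:3]=[CH:8]/[CH2:6][O:5][C:1](C(Cl)(Cl)Cl)=[NH:4])c1>>COc1cccc([C@@H:3]([CH:8]=[CH2:6])[NH:4][C:1](C(Cl)(Cl)Cl)=[O:5])c1`. As drawn, from left to right, this step is a [3,3]-sigmatropic rearrangement of an allylic imidate to an amide (the Overman type). N4-C3 forms and O5-C6 breaks, C1-O5 and C6-C8 each rise to a double bond, and N4-C1 and C8-C3 each drop to a single bond. At the saddle point the reacting atoms form a ring of six atoms, in a chair.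

The forecaster pictured a transition state with some positive charge at C3. The aryl group on C3 should stabilise that charge by conjugation and should lower the barrier against a plain alkyl case. The meta methoxy group should do little. The forecaster expected the trichloromethyl group to weaken N4 as a nucleophile and to make the carbon-oxygen bond easier to break. The forecaster judged the barrier from the balance of these effects. The forecaster argued that the carbon-oxygen double bond of the amide would be worth considerably more than the carbon-nitrogen double bond of the imidate. It reasoned that the nitrogen lone pair would delocalise better into the carbonyl. The conjugation between the double bond and the ring would be lost, and that loss should cost the product some energy. The forecaster concluded that the step would still be clearly downhill.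

From here on, energies are given in electronic energy at ωB97M-V/def2-TZVP//B3LYP-D3(BJ)/def2-SVP in the gas phase, unless something else is named, and a barrier is counted from the reactant at its lowest located minimum. The calculation gives a barrier of 34.8 kcal/mol in electronic energy above the reactant at its lowest located minimum at ωB97M-V/def2-TZVP//B3LYP-D3(BJ)/def2-SVP in the gas phase. As to the climb itself, the blind forecast of 27.0 kcal/mol for the barrier in electronic energy above the reactant at its lowest located minimum at ωB97M-V/def2-TZVP//B3LYP-D3(BJ)/def2-SVP in the gas phase lies 7.8 kcal/mol under the calculated value. Next on the ladder of energies stands a barrier of 33.4 kcal/mol in electronic energy with zero-point energy above the reactant at its lowest located minimum at ωB97M-V/def2-TZVP//B3LYP-D3(BJ)/def2-SVP in the gas phase. Then comes a barrier of 33.0 kcal/mol in enthalpy above the reactant at its lowest located minimum at ωB97M-V/def2-TZVP//B3LYP-D3(BJ)/def2-SVP in the gas phase. The free energy shows a barrier of 35.9 kcal/mol in free energy (harmonic, 1 atm) above the reactant at its lowest located minimum at ωB97M-V/def2-TZVP//B3LYP-D3(BJ)/def2-SVP in the gas phase. A standard state names the pressure or concentration at which a species is taken to stand, and for a dissolved species that is a fixed concentration. Referred to that concentration, the harmonic treatment gives a barrier of 35.9 kcal/mol in free energy (harmonic, 1 M) above the reactant at its lowest located minimum at ωB97M-V/def2-TZVP//B3LYP-D3(BJ)/def2-SVP in the gas phase.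

The functional and basis set can be exchanged on unchanged structures. Keeping the structures of the saddle point and of the minima on both sides as B3LYP-D3(BJ)/def2-SVP gave them, the barrier in electronic energy above the reactant at its lowest located minimum in the gas phase is 29.0 kcal/mol at B3LYP-D3(BJ)/def2-SVP, 27.0 kcal/mol at B3LYP-D3(BJ)/def2-TZVP, 36.2 kcal/mol at M06-2X/6-311+G(d,p), 31.9 kcal/mol at PBE0-D3(BJ)/def2-TZVP and 34.8 kcal/mol at ωB97M-V/def2-TZVP. A continuum medium comes last: going from the gas phase to a conductor-like polarizable continuum model of acetonitrile at B3LYP-D3(BJ)/def2-SVP, in electronic energy, lowers the barrier, counted from the reactant at its lowest located minimum, by 2.6 kcal/mol.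

The path ends with a reaction energy of -13.5 kcal/mol in electronic energy between the minima at the two ends of the path at ωB97M-V/def2-TZVP//B3LYP-D3(BJ)/def2-SVP in the gas phase. The step also has a reaction energy of -15.9 kcal/mol in electronic energy between the separate, relaxed molecules of the two sides at ωB97M-V/def2-TZVP//B3LYP-D3(BJ)/def2-SVP in the gas phase. The blind forecast of -14.0 kcal/mol for the reaction energy in electronic energy between the separate, relaxed molecules of the two sides at ωB97M-V/def2-TZVP//B3LYP-D3(BJ)/def2-SVP in the gas phase lies 1.9 kcal/mol over the calculated value and counts as a hit.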